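`CCC/[C:7](C)=[S+:4]/[O-:8].FC(F)(F)[C:5]#[C:1]C(F)(F)F`

Two bonds have to be made, C7-C5 and O8-C1, in this reaction: `CCC/[C:7](C)=[S+:4]/[O-:8].FC(F)(F)[C:5]#[C:1]C(F)(F)F>>CCC[C@@:7]1(C)[S:4][O:8][C:1](C(F)(F)F)=[C:5]1C(F)(F)F`. No bond breaks outright. C7-S4 drops to a single bond, and C5-C1 goes from the triple bond of the alkyne to the double bond of the ring. C7 carries a methyl and a propyl group, while C1 and C5 each carry a trifluoromethyl group. The product is a five-membered ring of C7, S4, O8, C1 and C5. The step drawn here, read from left to right, is a 1,3-dipolar cycloaddition of a sulfine (a thiocarbonyl oxide) to an alkyne.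

As a synthetic chemist I want two numbers from this. How high is the barrier, and how much energy comes out? And how far do those numbers differ from level to level? The saddle point and the minima on both sides were optimised at B3LYP-D3(BJ)/def2-SVP, and each other level below is a single point on those geometries. At the saddle point the reacting atoms form a ring of five atoms.

What follows is electronic energy at B3LYP-D3(BJ)/def2-SVP in the gas phase wherever nothing else is named, with each barrier counted from the separated molecules. For this step the calculation arrives at a barrier in electronic energy above the separated molecules at B3LYP-D3(BJ)/def2-SVP in the gas phase that comes to 4.6 kcal/mol. The two ends of the step are separated by a reaction energy of -65.6 kcal/mol in electronic energy between the separate, relaxed molecules of the two sides at B3LYP-D3(BJ)/def2-SVP in the gas phase.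

Next come the single points on those geometries. The step now shows a barrier in electronic energy above the separated molecules at B3LYP-D3(BJ)/def2-TZVP//B3LYP-D3(BJ)/def2-SVP in the gas phase that comes to 14.7 kcal/mol. Beside it stands a reaction energy of -44.7 kcal/mol in electronic energy between the separate, relaxed molecules of the two sides at B3LYP-D3(BJ)/def2-TZVP//B3LYP-D3(BJ)/def2-SVP in the gas phase. In electronic energy in the gas phase, the change from B3LYP-D3(BJ)/def2-SVP to B3LYP-D3(BJ)/def2-TZVP//B3LYP-D3(BJ)/def2-SVP raises the barrier, counted from the separated molecules, by 10.1 kcal/mol.

Another single point carries a barrier in electronic energy above the separated molecules at PBE0-D3(BJ)/def2-SVP//B3LYP-D3(BJ)/def2-SVP in the gas phase that comes to 4.5 kcal/mol. With it comes a reaction energy of -72.3 kcal/mol in electronic energy between the separate, relaxed molecules of the two sides at PBE0-D3(BJ)/def2-SVP//B3LYP-D3(BJ)/def2-SVP in the gas phase. In electronic energy in the gas phase, the change from B3LYP-D3(BJ)/def2-SVP to PBE0-D3(BJ)/def2-SVP//B3LYP-D3(BJ)/def2-SVP moves the barrier, counted from the separated molecules, by 0.1 kcal/mol, which counts as about the same.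

A further single point gives the step a barrier in electronic energy above the separated molecules at ωB97X-D/def2-SVP//B3LYP-D3(BJ)/def2-SVP in the gas phase that comes to 9.0 kcal/mol. Alongside it the calculation places a reaction energy of -70.2 kcal/mol in electronic energy between the separate, relaxed molecules of the two sides at ωB97X-D/def2-SVP//B3LYP-D3(BJ)/def2-SVP in the gas phase. In electronic energy in the gas phase, the change from B3LYP-D3(BJ)/def2-SVP to ωB97X-D/def2-SVP//B3LYP-D3(BJ)/def2-SVP raises the barrier, counted from the separated molecules, by 4.4 kcal/mol.

For the step the next single point yields a barrier in electronic energy above the separated molecules at ωB97X-D/def2-TZVP//B3LYP-D3(BJ)/def2-SVP in the gas phase that comes to 19.2 kcal/mol. Next to that stands a reaction energy of -49.5 kcal/mol in electronic energy between the separate, relaxed molecules of the two sides at ωB97X-D/def2-TZVP//B3LYP-D3(BJ)/def2-SVP in the gas phase. In electronic energy in the gas phase, the change from B3LYP-D3(BJ)/def2-SVP to ωB97X-D/def2-TZVP//B3LYP-D3(BJ)/def2-SVP raises the barrier, counted from the separated molecules, by 14.6 kcal/mol.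

The last single point yields a barrier in electronic energy above the separated molecules at M06-2X/def2-TZVP//B3LYP-D3(BJ)/def2-SVP in the gas phase that comes to 15.6 kcal/mol. The two ends of the step are then separated by a reaction energy of -53.7 kcal/mol in electronic energy between the separate, relaxed molecules of the two sides at M06-2X/def2-TZVP//B3LYP-D3(BJ)/def2-SVP in the gas phase. In electronic energy in the gas phase, the change from B3LYP-D3(BJ)/def2-SVP to M06-2X/def2-TZVP//B3LYP-D3(BJ)/def2-SVP raises the barrier, counted from the separated molecules, by 11.0 kcal/mol.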